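The bonds to be made and broken can be read from the reaction as drawn, `CC(=O)O/[CH:7]=[CH:6]/[CH:2]=[CH2:5].FC(F)[CH:3]=[O:8]>>CC(=O)O[C@@H:7]1[CH:6]=[CH:2][CH2:5][C@H:3](C(F)F)[O:8]1`. Two bonds form, C5-C3 and C7-O8, and each joins an end of the four-carbon chain to one atom of the carbonyl group of the aldehyde. The terminal methylene carbon C5 binds the carbonyl carbon C3, which carries the difluoromethyl group; C7, the chain end that carries the acetoxy group, binds the carbonyl oxygen O8. Within the chain, C5-C2 drops to a single bond and C6-C7 drops to a single bond, while C2-C6 rises to a double bond. C3-O8 drops to a single bond as well. The product is a six-membered ring of C7, C6, C2, C5, C3 and O8, with a carbon-carbon double bond between C2 and C6 and with the acetoxy group and the difluoromethyl group on the two ring carbons next to O8. The step drawn here, read from left to right, is a hetero-Diels-Alder reaction of a diene with a heterodienophile.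

The saddle point and the minima on both sides were optimised at B3LYP-D3(BJ)/def2-SVP, and every other level named here is a single point on those geometries. At the saddle point the reacting atoms form a ring of six atoms, and the arrangement is endo, with the difluoromethyl group as the reference group. How high does this saddle point lie, and how far does that number differ from one level to the next? Unless something else is named, an energy here is an electronic energy at B3LYP-D3(BJ)/def2-SVP in the gas phase and a barrier is counted from the separated molecules. Going from B3LYP-D3(BJ)/def2-SVP to PBE0-D3(BJ)/def2-TZVP//B3LYP-D3(BJ)/def2-SVP, in electronic energy in the gas phase, raises the barrier, counted from the separated molecules, by 1.2 kcal/mol. Next, going from B3LYP-D3(BJ)/def2-SVP to ωB97M-V/def2-TZVP//B3LYP-D3(BJ)/def2-SVP, in electronic energy in the gas phase, raises the barrier, counted from the separated molecules, by 5.3 kcal/mol. Closing the series of single points, going from B3LYP-D3(BJ)/def2-SVP to ωB97X-D/def2-SVP//B3LYP-D3(BJ)/def2-SVP, in electronic energy in the gas phase, raises the barrier, counted from the separated molecules, by 3.1 kcal/mol. For the barriers themselves, in the same order of levels, with the saddle point and the minima on both sides kept as optimised at B3LYP-D3(BJ)/def2-SVP, the barrier in electronic energy above the separated molecules in the gas phase comes to 9.0 kcal/mol at B3LYP-D3(BJ)/def2-SVP, 10.2 kcal/mol at PBE0-D3(BJ)/def2-TZVP, 14.3 kcal/mol at ωB97M-V/def2-TZVP and 12.1 kcal/mol at ωB97X-D/def2-SVP.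

What remains is the energy of the whole step, from the two open-chain reactants to the ring. The step carries a -38.5 kcal/mol reaction energy at B3LYP-D3(BJ)/def2-SVP in the gas phase, in electronic energy, between the separate, relaxed molecules of the two sides. The first of the single points assigns it a -39.1 kcal/mol reaction energy at PBE0-D3(BJ)/def2-TZVP//B3LYP-D3(BJ)/def2-SVP in the gas phase, in electronic energy, between the separate, relaxed molecules of the two sides. The next one assigns it a -38.6 kcal/mol reaction energy at ωB97M-V/def2-TZVP//B3LYP-D3(BJ)/def2-SVP in the gas phase, in electronic energy, between the separate, relaxed molecules of the two sides. The series closes with a -44.2 kcal/mol reaction energy at ωB97X-D/def2-SVP//B3LYP-D3(BJ)/def2-SVP in the gas phase, in electronic energy, between the separate, relaxed molecules of the two sides.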